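`[NH:9]=[NH:5].c1cc([C:7]#[CH:3])co1`

H9-C3 forms and H5-C7 forms, while H9-N9 breaks and N5-H5 breaks, all in the same step. That is the whole job: two hydrogens walk off one small molecule and onto the two carbons of a triple bond. The hydrogen source is diimide, `[NH:9]=[NH:5]`: two nitrogens, N9 and N5, joined by a double bond, with one hydrogen on each, H9 on N9 and H5 on N5. Nothing else is attached to it. The substrate, `[CH:3]#[C:7]c1ccoc1`, is a furan carrying an ethynyl group. The ring has five atoms, four carbons and one oxygen, and the ethynyl group stands on a ring carbon that is one carbon away from the ring oxygen. The two alkyne carbons are C7 and C3. C7 is the inner one, bonded directly to the ring; C3 is the terminal one and carries one hydrogen of its own. Each of them receives one hydrogen from diimide: H9 goes to C3, and H5 goes to C7. On the carbon side, the product is `[CH2:3]=[CH:7]c1ccoc1`, a vinylfuran. C3-C7, a triple bond in the starting alkyne, is a double bond in this product. C3 is now a methylene end, holding the former H9 along with its original hydrogen. C7 holds the former H5 and the furan ring, still joined through the same ring carbon. On the nitrogen side, the product is `[N:9]#[N:5]`, dinitrogen, with both hydrogens gone: N9-N5, a double bond in diimide, is a triple bond here. Two molecules go in and two come out, the vinylfuran and dinitrogen.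

For this reaction's class there is a card, counted over 43 reactions that we computed ourselves; as drawn, each is a diimide reduction of an alkyne, and each has a path that joins its two ends; all of them pair diimide in its cis form with ethyne or another terminal alkyne. A barrier counts from the separated molecules; all energies are electronic, at ωB97M-V/def2-TZVP//B3LYP-D3(BJ)/def2-SVP in the gas phase. The card's barriers have a median of 3.4 kcal/mol; eight of ten lie between 2.1 kcal/mol and 3.9 kcal/mol. How far such an estimate carries, the members show: left out in turn and given the median of the others, they are missed by 0.6 kcal/mol on the mean; for 95% of them the estimate lies within two kcal/mol. The card's estimate for this reaction, made without it, comes to 3.4 kcal/mol. Computed for this reaction itself, the barrier is 3.0 kcal/mol. This barrier lies inside the span in which eight of ten of the card's barriers lie. The estimate missed by 0.4 kcal/mol, too high; that is about as large as the card's mean error of 0.6 kcal/mol. At the saddle point, for H9-C3 eight of ten of the card's reactions have 1.67 Å to 1.75 Å, the card estimates 1.72 Å, and the calculation gives 1.71 Å; for H5-C7 eight of ten of the card's reactions have 1.72 Å to 1.78 Å, the card estimates 1.75 Å, and the calculation gives 1.74 Å; for H9-N9 eight of ten of the card's reactions have 1.11 Å to 1.13 Å, the card estimates 1.11 Å, and the calculation gives 1.12 Å; for N5-H5 eight of ten of the card's reactions have 1.10 Å to 1.11 Å, the card estimates 1.11 Å, and the calculation gives 1.11 Å. By how far its bonds have changed, this is an early transition state.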